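Question: which bonds change in `C[C@:5]1([CH:4]=O)[CH:6]=[CH:9][CH:3]=[C:2]1C(=O)C(F)(F)F>>C[C:5]1=[CH:6][CH:9]=[CH:3][C@@:2]1(C(=O)C(F)(F)F)[CH:4]=O`, and what does each reacting atom bear on either side?

C4-C2 has to be made and C4-C5 has to be broken. As drawn, from left to right, this step is a [1,5]-sigmatropic shift of an acyl group around a cyclopentadiene ring.

The reactant `C[C@:5]1([CH:4]=O)[CH:6]=[CH:9][CH:3]=[C:2]1C(=O)C(F)(F)F` has a ring of five carbons, C5, C6, C9, C3 and C2 in ring order. C5 is its one tetrahedral ring carbon, drawn with a defined configuration. Besides its ring bonds to C6 and C2, it bears a methyl group and a formyl group. C4 is the carbon of that formyl group, and it carries one hydrogen and a doubly bonded oxygen. This formyl group is the acyl group of the shift, and C4 keeps its hydrogen and its oxygen in the step.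

C2, the ring neighbour of C5, is a doubly bonded ring carbon bearing a trifluoroacetyl group, a ketone carbonyl joined to a trifluoromethyl group. C6, C9 and C3 each bear one hydrogen. The two ring double bonds are C9-C6 and C2-C3, and C3-C9 is the single bond between them.

In the ring, C5-C6 rises to a double bond and C3-C9 rises to a double bond, while C2-C3 drops to a single bond and C9-C6 drops to a single bond. The methyl group stays on C5, the trifluoroacetyl group stays on C2, and no ring hydrogen changes its carbon.

New in the product `C[C:5]1=[CH:6][CH:9]=[CH:3][C@:2]1([CH:4]=O)C(=O)C(F)(F)F` is the tetrahedral ring carbon C2, drawn with a defined configuration and bearing both the formyl and the trifluoroacetyl group, while C5 is now a doubly bonded ring carbon bearing the methyl group alone.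

B3LYP-D3(BJ)/def2-SVP, gas phase, for energies, geometries and harmonic frequencies alike; in this class one molecule passes through the saddle point, and both barriers count from the reactant at its lowest located minimum. Vibrations keep half a quantum each even at absolute zero: the zero-point energy; its change on the way to the saddle point goes into the barrier. A correction of -1.0 kcal/mol leads from 16.3 kcal/mol in electronic energy to 15.3 kcal/mol with zero-point energy. 145 reactions of the class are counted: their median correction is -1.0 kcal/mol, and four of five run from -1.5 kcal/mol to -0.8 kcal/mol. Among these reactions a correction of -1.0 kcal/mol brought the electronic barrier to the one with zero-point energy, within a margin of 0.5 kcal/mol, in at least four cases in five. For this reaction the median correction gives 15.3 kcal/mol, the computed barrier 15.3 kcal/mol: a gap of 0.0 kcal/mol, inside the margin.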